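Which bonds have to be made and broken in `C[C:1](=O)[O:2]/[C:5](C)=[N:8]/c1ccc(Cl)cc1>>C[C:1](=O)[N:8](c1ccc(Cl)cc1)[C:5](C)=[O:2]`? The bond N8-C1 forms and the bond O2-C1 breaks, so the acetyl group that holds C1 passes from O2 to N8. As drawn, from left to right, this step is a Mumm rearrangement.

What is the reactant? It is `C[C:1](=O)[O:2]/[C:5](C)=[N:8]/c1ccc(Cl)cc1`, an open chain with one ring, the chlorophenyl ring on N8. C1 is a carbonyl carbon and bears a methyl group, a doubly bonded oxygen and O2. O2 has two neighbours, C1 and C5, and forms the bridge between the two halves of the molecule. C5 bears a second methyl group and O2, and it is doubly bonded to N8. N8 has two neighbours, C5 and the ring.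

How far apart do the atoms of the new bond stand? C1 and N8 are three bonds apart in the reactant, along the chain through O2 and C5. Both O2 and N8 are attached to C5, so the acetyl group ends on the other neighbour of that carbon.

What sits at the reacting atoms and takes no part in the change of bonds? Each of C1 and C5 keeps its methyl group, C1 keeps its carbonyl oxygen, and N8 keeps its ring, which carries chlorine at the position opposite N8.

What is new in the product, `C[C:1](=O)[N:8]([C:5](C)=[O:2])c1ccc(Cl)cc1`? C5-O2 rises to a double bond, and C5-N8 drops to a single bond. N8 now bears three carbons: C1, C5 and a ring carbon, with two acetyl groups on the one nitrogen.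

Counted from the reactant at its lowest located minimum: electronic energies, gas phase, geometries from B3LYP-D3(BJ)/def2-SVP throughout. This step's barrier reads 22.9 kcal/mol at M06-2X/def2-TZVP and 20.5 kcal/mol at ωB97M-V/def2-TZVP, a move by -2.4 kcal/mol. In its class, 96 steps computed alike, the same change comes to -2.5 kcal/mol in the median and to between -2.9 kcal/mol and -2.1 kcal/mol in eight of ten: this step lies inside that span. In eight of ten or more of these steps the class's median, added to the barrier at M06-2X/def2-TZVP, gave the barrier at ωB97M-V/def2-TZVP to within 0.4 kcal/mol: on a next step of the class computed alike allow for that much. For this step the sum is 20.4 kcal/mol and the barrier at ωB97M-V/def2-TZVP 20.5 kcal/mol: 0.1 kcal/mol apart, within the allowance; taken as it is, the barrier at M06-2X/def2-TZVP misses that at ωB97M-V/def2-TZVP by 2.4 kcal/mol; this step is itself among the 96 steps counted.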